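How far does the barrier of a step like this one depend on the calculation behind it, and what do I allow for on the next step of its kind?

Start with the groups at the reacting atoms in `C[CH:9](C)[CH:7]=O.N[CH:4]=[O:1]>>C[CH:9](C)[CH:4](N)[O:1][CH:7]=O`: in isobutyraldehyde, C7 is the aldehyde carbon, with one hydrogen and a doubly bonded oxygen, and its neighbour C9 bears two methyl groups and one hydrogen; in formamide, C4 bears an amino group, one hydrogen and the doubly bonded oxygen O1. A class here gathers steps in which the same bonds change; in this step a carbon-carbon bond forms, a carbon-oxygen bond forms, a carbon-carbon bond breaks and a carbon-oxygen double bond becomes a single bond; its fellow members are steps that start from two molecules, from a public data set, recomputed here. Of a structure only the changing bonds, and which of them have an atom in common, decide on membership; 10 non-hydrogen atoms is the largest member's size.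

Of the three carbons that react, C4 and C7 each bear oxygen and C4 bears nitrogen as well, while C9 bears carbon and hydrogen alone. The bonds C9-C7 and C4-O1 lie one in each reactant, and the new bonds run between the two molecules. C9-C7 breaks, and the isopropyl group leaves the aldehyde carbon. C9-C4 forms, C7-O1 forms, and C4-O1 drops to a single bond. At the saddle point C9, C4, O1 and C7 form a ring of four atoms. In the product, `C[CH:9](C)[CH:4](N)[O:1][CH:7]=O`, O1 now links C4 to C7 in a formate ester group, and C4 bears the isopropyl group, the amino group and one hydrogen.

The geometries come from B3LYP-D3(BJ)/def2-SVP; the barriers, electronic energies in the gas phase, count from the separated molecules. This step's barrier reads 69.6 kcal/mol at B3LYP/def2-SVP and 63.7 kcal/mol at B3LYP-D3(BJ)/def2-SVP, a move by -5.9 kcal/mol. That move has a median of -5.4 kcal/mol in its class (73 steps computed alike) and runs from -7.3 kcal/mol to -4.3 kcal/mol in eight of ten: this step lies inside that span. For a next step computed alike expect the barrier at B3LYP-D3(BJ)/def2-SVP within 1.9 kcal/mol of its barrier at B3LYP/def2-SVP plus the class's median: of the steps counted, eight of ten or more bear that out. Left as it stands, this step's 69.6 kcal/mol at B3LYP/def2-SVP lies 5.9 kcal/mol from its barrier at B3LYP-D3(BJ)/def2-SVP; the class's median added gives a sum of 64.2 kcal/mol, 0.5 kcal/mol away: within the allowance. This step is one of the 73 steps counted.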